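`[n:5]1(c2ccc(C(F)(F)F)cc2[n:6][c:8]1-[c:4]1[c:7](ccc[c:9]1[F:2])[F:1])[CH2:3][C@@H]1CCCN2[C@@H]1CCCC2`

A benzene ring shares an edge with a five-membered imidazole ring, and the benzene ring of this fused pair carries a trifluoromethyl group. At C8, between the ring nitrogens N5 and N6, a single bond joins C4 of a fluorinated phenyl ring, and from N5 a side chain leads to a bicyclic amine of two six-membered rings that share a nitrogen. The structure is `[n:5]1(c2ccc(C(F)(F)F)cc2[n:6][c:8]1-[c:4]1[c:7](ccc[c:9]1[F:2])[F:1])[CH2:3][C@@H]1CCCN2[C@@H]1CCCC2`. The moving part is the phenyl ring, turning about C4-C8. The step is a rotation around the bond linking two aromatic rings, by way of the flat form. Around C4-C8, N5 bears a methylene carbon, N6 is bare, C7 bears a fluorine and C9 bears a fluorine. The source of geometries and energies is OrbMol v2, a neural network potential.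

The forecaster reasoned that at the outset the rings could not share a plane, for F2 would press on the methylene beside N5, and that some conjugation across C4-C8 and the small size of fluorine would stop the aryl ring short of a right angle. In the flat form, the forecaster judged, F1 would lie against the lone pair of N6, a contact only mildly crowded yet electrostatically repulsive. The main cost was placed on the other side, where F2 was jammed against the methylene. The bulky bicyclic group was pictured roughly perpendicular to the fused plane, leaving the small H3 near F2 to ease that clash, perhaps with a weak attraction between polarised hydrogen and fluorine. Outward splaying at the five-membered ring, wider angles at C8, C4 and N5, and the energy regained through conjugation were counted as further relief. On these grounds the forecaster committed to a moderate barrier, well below that of a comparable six-membered ortho-crowded biaryl.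

The geometry of the path comes first. In the flat form C7 lines up with N6, and C9 with N5. The twist about C4-C8 runs from about 70° through 5° at the top to about 70°. The guess for the twist at the start, 62°, lay about 8° too narrow. The torsion C7-C4-C8-N5 is -174° at the top. C4-C8 goes from 1.48 Å at the outset to 1.50 Å at the top and to 1.48 Å at the finish. The angle C7-C4-C8 reads 120° at the top, against 122° at the outset and 122° at the finish. The contacts on either flank follow. At the top, where C7 meets N6, F1···N6 is down to 2.50 Å. Where C9 passes N5, the nearest approach is F2···H3 at 2.08 Å.

The energies come next. Counting starts at the starting minimum, with gas-phase electronic energy, if nothing else is said. The passage demands a climb of 12.8 kcal/mol in electronic energy to the saddle point. The path was followed from one starting conformer. For the barrier in electronic energy the forecast was 10.5 kcal/mol, 2.3 kcal/mol too low. The calculation also gives a barrier of 14.4 kcal/mol in free energy at 298 K, low modes after Grimme. The potential approximates ωB97M-V with def2-TZVPD. The end minus the start comes to 0.0 kcal/mol in electronic energy, and the two count as level. The free energy of the step at 298 K comes to 0.2 kcal/mol. The passage with C7 facing N5 was not computed.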